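In `C[N+:7](=[CH2:1])[CH2-:5].CC[C:6](C)=[CH2:4]>>CC[C@:6]1(C)[CH2:5][N:7](C)[CH2:1][CH2:4]1`, two new bonds have to be made, C1-C4 and C5-C6, while C1-N7 drops to a single bond and C4-C6 drops to a single bond. The step drawn here, read from left to right, is a 1,3-dipolar cycloaddition of an azomethine ylide to an alkene. The left side holds two molecules. In the azomethine ylide `[CH2:1]=[N+:7]([CH2-:5])C`, the nitrogen N7 carries a methyl group and the formal positive charge; N7 is double-bonded to the methylene carbon C1 and single-bonded to C5, a methylene carbon with the formal negative charge. The alkene `[CH2:4]=[C:6](C)CC` has a terminal methylene carbon, C4, double-bonded to C6, and C6 carries a methyl group and an ethyl group. The right side holds one molecule, `CC[C@@:6]1(C)[CH2:4][CH2:1][N:7](C)[CH2:5]1`, which has no formal charges: its saturated ring of five atoms consists of N7, C1, C4, C6 and C5. In this ring, C6 is a stereocentre, drawn with one defined configuration. Each reaction energy is taken between the separate, relaxed molecules of the two sides; all energies are electronic energies in the gas phase; one set of geometries, optimised at B3LYP-D3(BJ)/def2-SVP, serves both levels. This step's reaction energy reads -68.0 kcal/mol at M06-2X/def2-TZVP and -71.9 kcal/mol at ωB97M-V/def2-TZVP: a shift of -3.9 kcal/mol. Among the 449 steps counted for this class, shifts run from -5.3 kcal/mol to -3.6 kcal/mol in eight cases of ten, with a median of -4.5 kcal/mol; among those counted, this step lies inside that span. With a further step of this class in hand, the class's rule gives that step's reaction energy at ωB97M-V/def2-TZVP as the one at M06-2X/def2-TZVP less 4.5 kcal/mol, with a margin of 0.9 kcal/mol, that span's farthest reach from its median; the margin is on the shift between the two levels alone, not on how accurate either level is. This step by the rule: -68.0 kcal/mol less 4.5 kcal/mol comes to -72.5 kcal/mol, where ωB97M-V/def2-TZVP gives -71.9 kcal/mol, 0.6 kcal/mol away, inside the margin.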